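Look first at what the forecaster had on the desk, and at what was missing. It had the structures, the bonds that change, the level of theory, the medium and the question. It had no number from the calculation, so every length and energy you meet in its reasoning was a judgement made from the drawing. Here is that drawing: `CC(=O)C[S:9]C.C=CC[CH2:8][Br:1]>>C=CC[CH2:8][S@+:9](C)CC(C)=O.[Br-:1]`. The step drawn here, read from left to right, is a bimolecular alkylation of a sulfide by an alkyl halide to a sulfonium salt. Partner A is `C[S:9]CC(C)=O`, which bears S9, and partner B is `C=CC[CH2:8][Br:1]`, which bears Br1 and C8.

What can you read off the structures? S9 stands between a methyl group and a methylene group, and that methylene carries a ketone carbonyl. C8 is the end carbon of a chain of four carbons. Br1 sits on C8, and the other end of the chain is a terminal alkene. S9 starts neutral and carries a positive formal charge in the product, while Br1 leaves as bromide. S9-C8 forms and C8-Br1 breaks.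

So what would you guess for the climb? The forecaster reasoned that sulfur would be a soft and polarizable attacker and bromide a good leaving group. It expected the ketone carbonyl to weaken the sulfur a little and to nudge the barrier upward. The forecaster concluded with a figure for that barrier, counted from the complex of the two partners.

And the geometry at the top? The forecaster pictured both changing bonds as long at the transition state. It guessed a length for each, with the carbon-bromine bond stretched and the sulfur-carbon bond still long. The forecaster reasoned that the product would be an ion pair stabilised by the medium. It concluded that the transition state would be central.

Now open the calculation. What kind of path do you get? The path runs in one stage.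

Take the breaking bond, which starts with C8-Br1 measuring 1.99 Å at the reactant end of the path. Next comes C8-Br1 measuring 2.57 Å at the transition state. On this distance, the forecast of 2.50 Å for C8-Br1 was 0.07 Å too short, which counts as a hit.

Turn to the forming bond, and begin at its destination, with S9-C8 measuring 1.84 Å at the product end of the path. The optimised saddle point has S9-C8 measuring 2.51 Å at the transition state. The forecast of 2.45 Å for S9-C8 was 0.06 Å too short, which counts as a hit.

Lengths alone leave you with a question, so we need two terms. By bond order is meant the Wiberg bond order in the IAO basis, by charge the IAO charge, at B3LYP-D3(BJ)/ma-def2-SVP (with p functions on hydrogen). How far, then, have the two bonds come? The structure carries an S9-C8 bond order of 0.36 at the transition state and a C8-Br1 bond order of 0.44. S9-C8 has covered 38% of the way to its product bond order, and C8-Br1 has covered 55% of the way to its product bond order. The two forming and breaking bonds have made 46% of their change in bond order on average. Beside these stands a synchronicity of 0.81 at the transition state. The blind forecast that the transition state would be central holds: the saddle point is central.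

Where has the charge gone meanwhile? The sulfur goes from a charge of 0.08 e on S9 at the reactant end of the path to a charge of 0.29 e on S9 at the transition state. The bromine goes from a charge of -0.15 e on Br1 at the reactant end of the path to a charge of -0.65 e on Br1 at the transition state. Partner A has given up 0.29 e of charge at the transition state, and partner B has taken up 0.29 e of charge at the transition state.

What about the frontier orbitals of the two molecules? The gap from the HOMO of partner A to the LUMO of partner B at B3LYP-D3(BJ)/ma-def2-SVP (with p functions on hydrogen), 5.9 eV, and the gap from the HOMO of partner B to the LUMO of partner A at B3LYP-D3(BJ)/ma-def2-SVP (with p functions on hydrogen), 6.1 eV, are about the same.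

Now you are ready for energies, and you need to know what they mean. What follows is electronic energy at ωB97M-V/def2-TZVP on geometries from B3LYP-D3(BJ)/ma-def2-SVP (with p functions on hydrogen) in a conductor-like polarizable continuum model of acetonitrile wherever nothing else is named, with each barrier counted from the complex of the two partners; the geometries were optimised in that medium too. Where does the path end? The step closes with a reaction energy of -4.9 kcal/mol in electronic energy between the minima at the two ends of the path at ωB97M-V/def2-TZVP//B3LYP-D3(BJ)/ma-def2-SVP (with p functions on hydrogen) in a conductor-like polarizable continuum model of acetonitrile.

Which partner pays for reaching the saddle point? The electronic distortion energy of partner B at B3LYP-D3(BJ)/ma-def2-SVP (with p functions on hydrogen) in a conductor-like polarizable continuum model of acetonitrile, 25.0 kcal/mol, is larger than that of partner A, 0.1 kcal/mol. How does the whole bill read from the separated molecules? The 0.1 kcal/mol of electronic energy to distort partner A, the 25.0 kcal/mol of electronic energy to distort partner B and the electronic interaction energy of -12.0 kcal/mol between them add up to the barrier of 13.1 kcal/mol in electronic energy above the separated molecules at B3LYP-D3(BJ)/ma-def2-SVP (with p functions on hydrogen) in a conductor-like polarizable continuum model of acetonitrile.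

One height remains, the one you were asked to guess at the start. The climb from the complex comes out as a 22.8 kcal/mol barrier in electronic energy above the complex of the two partners at ωB97M-V/def2-TZVP//B3LYP-D3(BJ)/ma-def2-SVP (with p functions on hydrogen) in a conductor-like polarizable continuum model of acetonitrile. The blind forecast of 22.0 kcal/mol for the barrier in electronic energy above the complex of the two partners at ωB97M-V/def2-TZVP//B3LYP-D3(BJ)/ma-def2-SVP (with p functions on hydrogen) in a conductor-like polarizable continuum model of acetonitrile was 0.8 kcal/mol too low, which counts as a hit.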